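`[BH3-:9][NH3+:1].C[N:8]=[CH2:3]`

Take the bonds H1-N1, B9-H9, H1-N8 and H9-C3 in `[BH3-:9][NH3+:1].C[N:8]=[CH2:3]>>[BH2:9][NH2:1].C[NH:8][CH3:3]`: which are made and which are broken? As drawn, from left to right, this step is a transfer of two hydrogens from an amine borane to an imine. What do you have on the left? The amine borane `[BH3-:9][NH3+:1]` has B9 bonded to N1, with a formal negative charge on B9 and a formal positive charge on N1; H9 is one of the three hydrogens on B9, and H1 one of the three on N1. Its partner is the imine `[CH2:3]=[N:8]C`, where N8 carries a methyl group and C3 is a methylene end. And on the right? You find `[BH2:9][NH2:1]`, with two hydrogens on B9, two on N1 and no formal charges, beside dimethylamine `C[NH:8][CH3:3]`. H1 passes from N1 to N8: H1-N1 breaks and H1-N8 forms. H9 passes from B9 to C3: B9-H9 breaks and H9-C3 forms. C3-N8 drops to a single bond. Reaction energies are differences between the separate, relaxed molecules of the two sides; electronic energies in the gas phase are used throughout; only the level of the energy changes: the geometries are those of B3LYP-D3(BJ)/def2-SVP. The reaction energy of this step is -30.8 kcal/mol at B3LYP-D3(BJ)/def2-SVP, -30.3 kcal/mol at B3LYP-D3(BJ)/def2-TZVP: a shift of +0.5 kcal/mol. Among the 127 steps counted for this class, the shift has its median at +1.1 kcal/mol; +0.5 kcal/mol to +1.8 kcal/mol holds eight of ten; this step is among those counted and lies at the lower end of that span. With a further step of this class in hand, the class's rule gives its reaction energy at B3LYP-D3(BJ)/def2-TZVP as the one at B3LYP-D3(BJ)/def2-SVP plus 1.1 kcal/mol, give or take 0.7 kcal/mol, that span's farthest reach from its median; such a margin covers the move from one level to the other and says nothing of the error left at the second. Worked on this step, -30.8 kcal/mol plus 1.1 kcal/mol makes -29.7 kcal/mol; the calculation at B3LYP-D3(BJ)/def2-TZVP has -30.3 kcal/mol, a gap of 0.6 kcal/mol, inside the margin.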